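We start at the reactant end of the path, before any bond has started to change, with two separate molecules in front of you. Here is the whole step as drawn: `C1CCC(/[CH:3]=[S+:1]/[O-:5])C1.FC(F)(F)[C:4]#[CH:2]>>FC(F)(F)[C:4]1=[CH:2][O:5][S:1][C@H:3]1C1CCCC1`. The step drawn here, read from left to right, is a 1,3-dipolar cycloaddition of a sulfine (a thiocarbonyl oxide) to an alkyne.

What do you have on the left? One molecule is the sulfine. Its reacting chain runs C3, S1, O5: C3 is double-bonded to S1, and S1 is single-bonded to O5. S1 carries a formal positive charge and O5 a formal negative charge, so these three atoms make up the dipole of the step. What sits on C3? One hydrogen and a cyclopentyl ring, a saturated ring of five carbons joined to C3 through one of its ring carbons.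

The other molecule is the alkyne. C4 and C2 are joined by a triple bond. C2 is the terminal carbon and carries one hydrogen. C4 carries the trifluoromethyl group.

Which bonds must change to reach the right-hand side? Two bonds form, and each joins the two molecules. C3-C4 forms between the carbon of the sulfine and the alkyne carbon with the trifluoromethyl group. O5-C2 forms between the oxygen and the terminal alkyne carbon. Read the labels with care: the carbon end of the dipole goes to the substituted alkyne carbon, and the oxygen end goes to the carbon with the hydrogen.

No bond breaks outright. C3-S1 drops to a single bond. C4-C2 goes from a triple bond to a double bond. O5-S1 is drawn single on both sides.

What does the product look like? It is a ring of five atoms: going round, you pass S1, O5, C2, C4 and C3, and return to S1. C4-C2 is its one double bond. The formal charges on S1 and O5 are gone. C2 still has its hydrogen, C4 its trifluoromethyl group, and C3 its hydrogen and cyclopentyl ring. C3 is a stereocentre, drawn with one definite configuration.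

And between the two ends? At the saddle point the reacting atoms form a ring of five atoms. The path was followed from there down to both ends. How far along that path does the saddle point lie, and where does it stand among the steps of its class?

A bond's progress is the share made of its change in Wiberg bond order from end to end of the path; the energies, electronic, in the gas phase, at B3LYP-D3(BJ)/def2-SVP, count from the complex of the two partners. 14.0 kcal/mol is the barrier, -66.6 kcal/mol the reaction energy. At the saddle point C3-C4 measures 2.35 Å (bond order 0.28) and O5-C2 measures 2.03 Å (bond order 0.35). At the saddle point the two forming bonds have come 29% of their way on the mean; its class, 405 steps computed alike, has a median of 30%, with eight of ten from 28% to 31%: this step lies at the lower edge of that span, within a point of its end. Up to a reaction energy of -57.5 kcal/mol, their median, these steps make up the more downhill half, with saddle points at a median of 29%; the other half at 30%: within a point of each other: in this class the two halves do not part; this step is of the more downhill half. Beside two other classes computed alike, from the most downhill on, each with its median reaction energy and the median of how far the bonds have come at its saddle points: this step's class, 405 steps: -57.5 kcal/mol, 30%; a 6 pi electrocyclic ring closure, 174 steps: -22.7 kcal/mol, 40%; a [2+2] cycloreversion of a beta-lactam to an alkene and an isocyanate, 34 steps: +13.8 kcal/mol, 66%. In this step's class the bonds have come within 2 points of the class's median in eight of ten or more of the steps: so much to allow for on a next step of the class. A basis as small as def2-SVP describes oxidised sulfur poorly. On the same geometries the more reliable ωB97M-V/def2-TZVP gives this step a barrier of 21.7 kcal/mol and a reaction energy of -56.2 kcal/mol. At ωB97M-V/def2-TZVP the median reaction energy for this step's class would be about -50 kcal/mol in place of -57.5 kcal/mol.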